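What does the drawing actually show? The reactant is `N#C[C:8]1=[C:7](C(F)(F)F)[C@@H:2]2O[C@H:9]1[CH:3]=[CH:4]2`. The cyano group sits on C8 and the trifluoromethyl group on C7, and these two carbons share a double bond. C7 is joined to the bridgehead C2, and C8 to the bridgehead C9. The ring oxygen links C2 and C9, and each bridgehead carries one hydrogen and no other group. C3 and C4, joined by the second double bond, carry hydrogens too, with C4 bound to C2 and C3 bound to C9. The whole step as drawn is `N#C[C:8]1=[C:7](C(F)(F)F)[C@@H:2]2O[C@H:9]1[CH:3]=[CH:4]2>>N#C[c:8]1[c:7](C(F)(F)F)[cH:2]o[cH:9]1.[CH:4]#[CH:3]`. As drawn, from left to right, this step is a retro-Diels-Alder loss of an alkyne from a 7-oxanorbornadiene to a furan. Two bonds break, C2-C4 and C9-C3, and C3 and C4 leave as the alkyne.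

What could one foresee from this alone? The forecaster judged the two bridgeheads to be alike in their neighbours. It reasoned that the cyano and trifluoromethyl groups would hardly tell C2-C4 from C9-C3. The forecaster expected the two bonds to change together in a single stage, with no intermediate on the way. It expected the step to give off energy as the furan formed, and it reasoned that the transition state should therefore come early. The forecaster thought the payoff of the furan should ease the barrier, but it judged the departing alkyne a poor leaving partner.

A sceptic wants the terms settled before any number. Unless something else is named, an energy here is an electronic energy at B3LYP-D3(BJ)/def2-SVP in the gas phase, and a barrier is counted from the minimum at the reactant end of the path. By bond order is meant the Wiberg bond order in the IAO basis.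

How far apart do C2 and C4 stand partway up the climb, and C9 and C3? 23% into the stretch of the path in which the bonds change, the electronic energy at B3LYP-D3(BJ)/def2-SVP in the gas phase stands at 22.9 kcal/mol above the minimum at the reactant end of the path; C2-C4 is 1.90 Å long (bond order 0.74), C9-C3 is 1.81 Å long (0.79).

Where does the transition state lie? The transition state lies at 52% of the stretch of the path in which the bonds change. The blind forecast that the transition state would be early does not hold: the two breaking bonds have made 60% of their change in bond order at the transition state, on average: by that measure (under 40% early, over 60% late) it is central; where it lies on the way, in per cent of the stretch, is another measure.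

How high is the top of this path? The calculation gives a barrier of 42.3 kcal/mol in electronic energy above the minimum at the reactant end of the path at ωB97M-V/def2-TZVP//B3LYP-D3(BJ)/def2-SVP in the gas phase. Beside it stands a barrier of 37.8 kcal/mol in electronic energy above the minimum at the reactant end of the path at B3LYP-D3(BJ)/def2-SVP in the gas phase. The blind forecast of 27.0 kcal/mol for the barrier in electronic energy above the minimum at the reactant end of the path at B3LYP-D3(BJ)/def2-SVP in the gas phase lies 10.8 kcal/mol under the calculated value.

And the sequence of C2-C4 and C9-C3? The blind forecast that the two bonds would change together along the path is left without a verdict here. As for the shape of the path, the forecast that the path would run in one stage holds: along the path the bonds change in one stage.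

What remains of C2-C4 and C9-C3 beyond the saddle? 73% into the stretch of the path in which the bonds change, the electronic energy at B3LYP-D3(BJ)/def2-SVP in the gas phase stands at 32.0 kcal/mol above the minimum at the reactant end of the path; C2-C4 is 2.39 Å long (bond order 0.15), C9-C3 is 2.32 Å long (0.17).

At 73% of that stretch the path is not yet at its end: the energy there lies 20.4 kcal/mol above the minimum at the product end of the path. Overall the step has an 11.6 kcal/mol reaction energy in electronic energy between the minima at the two ends of the path at B3LYP-D3(BJ)/def2-SVP in the gas phase. The blind forecast that the step would give off energy does not hold at this level.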